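`[RhH:1]<-1(<-[C-]#[O+])(<-[C-]#[O+])(<-[P:4](C(C)C)(C(C)C)C(C)C)<-[CH2:5]=[CH:2]1Cc1c(ccc2ccc(oc12)=O)OC(c1ccccc1)=O`

The fused coumarin rings, the benzoate ester on the neighbouring ring carbon and the methylene bridge to C2 stay the same on both sides of this step, as does every ligand on Rh1 apart from the alkene and the hydride. Here is the step: `[RhH:1]<-1(<-[C-]#[O+])(<-[C-]#[O+])(<-[P:4](C(C)C)(C(C)C)C(C)C)<-[CH2:5]=[CH:2]1Cc1c(ccc2ccc(oc12)=O)OC(c1ccccc1)=O>>[Rh:1](<-[C-]#[O+])([C@@H:2](Cc1c2oc(=O)ccc2ccc1OC(c1ccccc1)=O)[CH3:5])(<-[C-]#[O+])<-[P:4](C(C)C)(C(C)C)C(C)C`. At the start Rh1 carries triisopropylphosphine and two carbon monoxide ligands. Beside them sit the hydride H1 and the alkene through C2 and C5. The step is a hydride shift from rhodium to the end carbon of a bound alkene. As drawn, C5-H1 forms, and Rh1-H1 and Rh1-C5 break. OrbMol v2 (a neural network potential) provided both geometries and energies. At the start the alkene lies across the line from Rh1 to H1, so its turn is part of the climb. The earlier and later steps of the cycle were not computed. The forecaster had the kind of step, the drawing and a short note on the start, and no number.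

The forecaster pictured the alkene lying in the plane of the metal's ligands with the hydride pointing off that plane, and reasoned that C2 and C5 had to swing until their bond ran roughly parallel to the bond from Rh1 to H1. That turn, the forecaster judged, belonged inside the barrier, as the saddle point is reached from the unaligned minimum. Hydrogen shifts on rhodium seemed easy to the forecaster, with the spherical orbital of the hydride bending readily toward carbon, though the bulky arm on C2, pressed against the large phosphine and the carbonyls, was thought to add a little to the cost. The forecaster pictured the product as a square-planar alkyl, perhaps with a weak contact from the new methyl group, and judged that the bonds lost and gained roughly balanced, leaving the step slightly downhill. At the saddle point the forecaster saw a tight ring of metal, hydrogen and both carbons, with the bond from Rh1 to H1 only slightly stretched and the bond from C5 to H1 still long.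

Take the hydrogen first. Rh1-H1 is 1.55 Å in the first minimum and 1.61 Å at the saddle point. On Rh1-H1 at the saddle the forecaster named 1.64 Å, which is 0.03 Å too long. C5-H1 is 1.64 Å in the transition structure and 1.09 Å in the second minimum. For C5-H1 at the transition state the forecast came to 1.70 Å, 0.06 Å too long. Rh1-C5 measures 2.25 Å at the transition state, and Rh1-C2 is 2.13 Å at the saddle. In the first minimum C2-C5 is 1.39 Å, at the saddle point 1.43 Å, in the second minimum 1.53 Å. At the transition state the angle Rh1-H1-C5 comes to 87°. In the first minimum Rh1-P4 is 2.42 Å, at the transition state 2.36 Å.

OrbMol v2 approximates ωB97M-V/def2-TZVPD; a small network taught at this level on similar steps corrected the electronic energies. The electronic energies include no zero-point energy, and a hydrogen moves in this step. The scale is gas-phase electronic energy, from the first minimum. This step has a 10.9 kcal/mol barrier. A single starting conformer stands behind the barrier. On the barrier the forecaster offered 13.0 kcal/mol, which is 2.1 kcal/mol too high. The second minimum sits 11.4 kcal/mol below the first. That puts an activation barrier of 22.3 kcal/mol for the way back in front of the product. The guess of -2.0 kcal/mol for the end minus the start proved 9.4 kcal/mol too high. One arrangement of the ligands was computed.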